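Bonds at stake in `C[SiH:6](C)[CH2:8][C:9](c1ccoc1)=[O:2]>>C[SiH:6](C)[O:2][C:9](c1ccoc1)=[CH2:8]`: Si6-O2 and Si6-C8.

The step drawn here, read from left to right, is a 1,3-shift of a silyl group from carbon to oxygen.

Si6-O2 is the new bond on the product side, and Si6-C8 is gone. The left-hand molecule is a ketone: C9 is the carbonyl carbon, double-bonded to O2 and also bearing a furan ring. C8 is a methylene carbon, with two hydrogens, and it links Si6 to C9. Si6 is a silicon with two methyl groups and one hydrogen, and its fourth bond goes to C8. The furan is a five-membered ring of four carbons and one oxygen, attached to C9 through a ring carbon that has no bond to the ring oxygen. The right-hand molecule is a silyl enol ether. O2 now bridges Si6 and C9 through two single bonds. C8-C9 rises to a double bond and C9-O2 drops to a single bond. C8 is a terminal methylene on this side, with two hydrogens and C9 as its one partner that is heavier than hydrogen.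

All energies are electronic energies in the gas phase; reaction energies are differences between the reactant and the product, each at its lowest located minimum; one set of geometries, optimised at B3LYP-D3(BJ)/def2-SVP, serves both levels. This step's reaction energy is -6.4 kcal/mol at B3LYP-D3(BJ)/def2-SVP and -9.1 kcal/mol at B3LYP-D3(BJ)/def2-TZVP; that is a shift of -2.7 kcal/mol. Over 203 counted steps of this class, the shift has its median at -2.5 kcal/mol; -3.3 kcal/mol to -1.8 kcal/mol holds eight of ten; this step, one of those counted, lies inside that span. On a further step of the class, take 2.5 kcal/mol off the value at B3LYP-D3(BJ)/def2-SVP, and the result estimates its reaction energy at B3LYP-D3(BJ)/def2-TZVP, with a margin of 0.8 kcal/mol, as far as that span reaches from the median; the margin tells how well the one level can stand in for the other in this class, not how accurate either is. Worked on this step, -6.4 kcal/mol less 2.5 kcal/mol makes -8.9 kcal/mol, against -9.1 kcal/mol at B3LYP-D3(BJ)/def2-TZVP; the difference, 0.2 kcal/mol, is inside the margin.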